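`O=[c:2]1[o:3][c:9](-c2cccc(C3CCC3)c2)[n:4][s:7]1`

Take the ring as drawn. Five atoms make it up: C2, O3, C9, N4 and S7. C2 carries the carbonyl oxygen and sits between O3 and S7. C9 sits between O3 and N4 and carries an aryl ring, and that ring bears a cyclobutyl group in the meta position. Here is the step: `O=[c:2]1[o:3][c:9](-c2cccc(C3CCC3)c2)[n:4][s:7]1>>O=[C:2]=[O:3].c1cc(C2CCC2)cc([C:9]#[N+:4][S-:7])c1`. As drawn, from left to right, this step is a loss of carbon dioxide from a 1,3,4-oxathiazol-2-one to a nitrile sulfide.

Which bonds go? C9-O3 breaks and S7-C2 breaks, C9-N4 rises to a triple bond, and C2-O3 rises to a double bond in the carbon dioxide on the right. What remains of the ring is the chain of C9, N4 and S7, drawn with a positive charge on N4 and a negative charge on S7.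

What would you expect from these structures alone? You would expect the second double bond at C2 to help the step along. The forecaster reasoned that the cost would lie in the lost ring bonds and in building the charged nitrile sulfide. It reasoned that conjugation with the aryl ring should ease that cost at the saddle point and in the product. The forecaster expected a barrier that modest heating could cross. The forecaster reasoned that electronic energy would omit the entropy gain of fragmentation. It expected a stable carbon dioxide and a reactive nitrile sulfide to roughly balance and the step to be thermoneutral to slightly uphill.

Now, how high is the barrier? Barriers are counted from the reactant at its lowest located minimum; unless something else is named they are given in electronic energy, in the gas phase, at ωB97M-V/def2-TZVP//B3LYP-D3(BJ)/def2-SVP. The calculation finds a 40.8 kcal/mol barrier in electronic energy above the reactant at its lowest located minimum at ωB97M-V/def2-TZVP//B3LYP-D3(BJ)/def2-SVP in the gas phase. The blind forecast of 32.0 kcal/mol for the barrier in electronic energy above the reactant at its lowest located minimum at ωB97M-V/def2-TZVP//B3LYP-D3(BJ)/def2-SVP in the gas phase lies 8.8 kcal/mol under the calculated value.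

From where do you count? You have a second starting point here: the minimum at the reactant end of the path. This start gives a 40.8 kcal/mol barrier in electronic energy above the minimum at the reactant end of the path at ωB97M-V/def2-TZVP//B3LYP-D3(BJ)/def2-SVP in the gas phase.

Now keep the geometries and change the level. The barrier in electronic energy above the reactant at its lowest located minimum in the gas phase, always with the saddle point and the minima on both sides as optimised at B3LYP-D3(BJ)/def2-SVP, comes to 33.4 kcal/mol at B3LYP-D3(BJ)/def2-SVP, 32.7 kcal/mol at B3LYP-D3(BJ)/def2-TZVP, 40.3 kcal/mol at PBE0-D3(BJ)/def2-TZVP, 39.9 kcal/mol at ωB97X-D/def2-SVP and 40.8 kcal/mol at ωB97M-V/def2-TZVP. What does each level do to the barrier? Set against B3LYP-D3(BJ)/def2-SVP, B3LYP-D3(BJ)/def2-TZVP//B3LYP-D3(BJ)/def2-SVP moves the barrier, counted from the reactant at its lowest located minimum, by 0.7 kcal/mol, which counts as about the same, both in electronic energy in the gas phase. Next, set against B3LYP-D3(BJ)/def2-SVP, PBE0-D3(BJ)/def2-TZVP//B3LYP-D3(BJ)/def2-SVP raises the barrier, counted from the reactant at its lowest located minimum, by 6.9 kcal/mol, both in electronic energy in the gas phase. Finally, set against B3LYP-D3(BJ)/def2-SVP, ωB97X-D/def2-SVP//B3LYP-D3(BJ)/def2-SVP raises the barrier, counted from the reactant at its lowest located minimum, by 6.5 kcal/mol, both in electronic energy in the gas phase.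

Where does the step lead? It ends with a reaction energy in electronic energy between the minima at the two ends of the path at ωB97M-V/def2-TZVP//B3LYP-D3(BJ)/def2-SVP in the gas phase that comes to 17.0 kcal/mol. Beside it stands a reaction energy in electronic energy between the minima at the two ends of the path at B3LYP-D3(BJ)/def2-SVP in the gas phase that comes to 8.2 kcal/mol. Last comes a reaction energy in electronic energy between the separate, relaxed molecules of the two sides at ωB97M-V/def2-TZVP//B3LYP-D3(BJ)/def2-SVP in the gas phase that comes to 21.8 kcal/mol. The blind forecast of 4.0 kcal/mol for the reaction energy in electronic energy between the separate, relaxed molecules of the two sides at ωB97M-V/def2-TZVP//B3LYP-D3(BJ)/def2-SVP in the gas phase lies 17.8 kcal/mol under the calculated value.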